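Let us put the step on the board: `O=C(NO)c1ccc(-c2cn([C@H]3C[C@H](CO)[N:4](CCCc4ccccc4)C3)nn2)cc1.Fc1ccc([CH2:9][Br:6])cc1>>O=C(NO)c1ccc(-c2cn([C@H]3C[C@H](CO)[N@+:4](CCCc4ccccc4)([CH2:9]c4ccc(F)cc4)C3)nn2)cc1.[Br-:6]`.

At first sight the forecaster thought that two neutral partners would separate charge once N4 reached C9 and the bromide left. The forecaster reasoned that without solvent only the molecule itself could stabilise that developing dipole. That alone should push the barrier up. The forecaster argued that two features should pull the other way: the aromatic ring should ease a nearly planar C9 and bromide should leave readily. Against that, N4 was expected to be a reluctant nucleophile with a propyl chain on it and a neighbouring carbon carrying the hydroxymethyl group. The forecaster thought that the hydroxyl group might reach the departing bromide and partly replace solvent. From this balance the forecaster inferred one figure for the barrier. The forecaster pictured a late transition state. C9-Br6 should be stretched well beyond its normal length, and the forecaster expected the forming N4-C9 bond to be fairly tight while longer than the final bond.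

The step drawn here, read from left to right, is a displacement of halide from an alkyl halide by a tertiary amine.

On the board, N4 is the ring nitrogen of the substrate and C9 is the methylene carbon of the fluorobenzyl bromide. N4-C9 forms and C9-Br6 breaks, and the products are a quaternary ammonium ion and bromide.

To weigh all this we need an energy and a geometry. The setting, unless another is named: free energy (low modes after Grimme, 1 atm), OrbMol v2, the gas phase, with a barrier measured from the complex of the two partners. Structures and energies are those of the neural network potential OrbMol v2, which imitates ωB97M-V/def2-TZVPD; only one starting conformer was followed. The charges are GFN2-xTB charges and the bond orders are of Wiberg's kind from GFN2-xTB, on the potential's geometries.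

How high is the climb? The calculation arrives at a barrier that comes to 25.6 kcal/mol. The blind forecast of 21.0 kcal/mol for the barrier proved 4.6 kcal/mol too low.

Now we look at the new bond. At the saddle point we see an N4-C9 distance of 2.07 Å at the transition state. The forecast of 2.05 Å for N4-C9 proved 0.02 Å too short, which counts as a hit. In the product the same pair of atoms has an N4-C9 distance of 1.52 Å at the product end of the path.

How much bond do we have at the saddle point? The two changing bonds give N4-C9 with a bond order of 0.29 at the transition state and C9-Br6 with a bond order of 0.50.

Turning to the bond that breaks, the reactants have a C9-Br6 distance of 1.97 Å at the reactant end of the path. The saddle point has a C9-Br6 distance of 2.54 Å at the transition state. The forecast of 2.55 Å for C9-Br6 proved 0.01 Å too long, which counts as a hit.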